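Which groups sit on or next to the reacting atoms of this step? The step is drawn as `COC(=O)C[C:1](CC(=O)OC)=[CH:4][CH2:8][N:3]=[N+:5]=[N-:9]>>COC(=O)C[C:1](CC(=O)OC)([CH:4]=[CH2:8])[N:9]=[N+:5]=[N-:3]`.

As drawn, from left to right, this step is a [3,3]-sigmatropic shift of an allylic azide (Winstein rearrangement).

What does the reactant carry at these atoms? C1 is an alkene carbon with no hydrogen. It carries two identical arms, each a methylene group joined to a methyl ester group, and its double bond runs to C4, which bears one hydrogen. C4 is joined to C8, a methylene carbon, and C8 holds the azide through N3. The azide is a chain of three nitrogens: N3 on carbon, N5 in the middle with a formal positive charge, and N9 at the free end with a formal negative charge. Neither ester group stands on a reacting atom: a methylene group separates each one from C1.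

Which bonds change, and between which atoms? The bond N3-C8 breaks and the bond N9-C1 forms. The C4-C1 double bond drops to a single bond, and C8-C4 rises to a double bond.

What is new in the product? C1 now bears the azide through N9, and its other three neighbours are all carbons. C4 and C8 make up a terminal vinyl group, with two hydrogens on C8. N9 is the nitrogen on carbon, and the formal negative charge stands on N3 at the free end.

Counted from the reactant at its lowest located minimum: electronic energies, gas phase, geometries from B3LYP-D3(BJ)/def2-SVP throughout.

This step's barrier reads 25.9 kcal/mol at B3LYP/def2-SVP and 25.1 kcal/mol at B3LYP-D3(BJ)/def2-SVP, a move by -0.8 kcal/mol. That move has a median of -2.7 kcal/mol in its class (71 steps computed alike) and runs from -3.1 kcal/mol to -2.0 kcal/mol in eight of ten: this step lies over the upper end of that span. What carries over to a next step computed alike is the barrier at B3LYP/def2-SVP plus the class's median, with an allowance of 0.7 kcal/mol, as an estimate of the barrier at B3LYP-D3(BJ)/def2-SVP: eight of ten or more of the counted steps lay inside. Two distances for this step: 0.8 kcal/mol between its barriers at B3LYP/def2-SVP and at B3LYP-D3(BJ)/def2-SVP as they stand, 1.9 kcal/mol once the median is added (23.2 kcal/mol): the latter is outside the allowance; for this one step adding the median widens the miss. This step does not belong to the 71 steps counted.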